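Which bonds change when this sulfonium ylide gives two molecules, and what can the count of those molecules tell me about its reaction energy?

Start with the groups around the reacting atoms in `CCC[CH-:7][S@@+:2](C)[C:1](C)(C)[CH3:3]>>CCC[CH2:7][S:2]C.C[C:1](C)=[CH2:3]`. The left side is one molecule, `CCC[CH-:7][S@@+:2](C)[C:1](C)(C)[CH3:3]`. C7 carries the negative charge and a propyl chain. S2 carries the positive charge and a methyl group, and it is bonded to C1, the central carbon of a tert-butyl group. C3 is one of the three methyl carbons of that group, and H3 is one of the three hydrogens on C3.

As drawn, from left to right, this step is an alpha',beta elimination of a free sulfonium ylide over five centres, the ylide carbon taking the beta hydrogen, giving an alkene and a sulfide.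

The right side holds two molecules: the sulfide `CCC[CH2:7][S:2]C` and the alkene `C[C:1](C)=[CH2:3]`. The sulfide is butyl methyl sulfide, and the alkene is isobutene. H3-C7 is the new bond on the product side. H3-C3 is gone, and C1-S2 is gone. C3-C1 rises to a double bond. C7 now carries two hydrogens, the former H3 among them, and belongs to a butyl chain. S2, having lost C1, is a neutral sulfide sulfur, and the configuration drawn at S2 has no counterpart in the sulfide. C3, having lost H3, is the methylene end of the alkene, and C1 is its other end, with two methyl groups. Neither product carries a formal charge.

Energies, geometries and harmonic frequencies alike come from B3LYP-D3(BJ)/def2-SVP, gas phase; the class is one in which one molecule becomes two; a reaction energy here is the product side's energy less the reactant side's, taken between the separate, relaxed molecules of the two sides; 298.15 K, every species an ideal gas at 1 atm. A correction of -13.3 kcal/mol leads from this step's reaction energy of -32.8 kcal/mol in electronic energy to -46.1 kcal/mol in free energy. The entropy term alone comes to -12.6 kcal/mol: two molecules move and turn freely where one did, and what was vibration is now free motion; the rest of the correction, -0.7 kcal/mol, is zero-point energy and thermal enthalpy. Over all 8,144 computed steps in which one molecule becomes two, whatever their class, none larger than 24 non-hydrogen atoms, the middle one of the corrections is -15.1 kcal/mol; four in five stay between -17.1 kcal/mol and -13.3 kcal/mol; a step of an unknown class can go by this: take 15.1 kcal/mol off its electronic reaction energy, give or take 2.0 kcal/mol. The margin is too narrow for some kinds of splitting, though, which take off about 18 kcal/mol. The 50 steps counted for this class have their median correction at -12.9 kcal/mol, and four in five of the corrections lie between -13.6 kcal/mol and -11.8 kcal/mol; this step's own correction lies inside that range. With the class known, take 12.9 kcal/mol off a further step's electronic reaction energy to get the one in free energy, with a margin of 1.1 kcal/mol (how far that range reaches from its median); neither margin says how accurate a reaction energy is at this level: each measures the spread of the correction. On this step the coarser rule gives -47.9 kcal/mol against -46.1 kcal/mol computed: 1.8 kcal/mol apart, inside the coarser rule's margin of 2.0 kcal/mol. Worked with the class's median, -32.8 kcal/mol less 12.9 kcal/mol comes to -45.7 kcal/mol, 0.4 kcal/mol from the computed -46.1 kcal/mol, inside the class's margin of 1.1 kcal/mol; here the class's rule comes nearer.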